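In the reaction as drawn, `O(C)c1cc(cc(c1OC)OC)C#Cc1ccc(OC)c(N(C(OC(C)(C)C)=O)C[CH:1]=[CH2:7])[c:5]1>>[c:5]12c(ccc(c1N(C[CH:1][CH2:7]2)C(OC(C)(C)C)=O)OC)C#Cc1cc(OC)c(c(c1)OC)OC`, the reacting carbon C5 is a ring carbon with an open valence, on the ring that carries a single methoxy group. It sits between two ring carbons: one carries the alkyne that links to the trimethoxyphenyl ring, and the other carries the nitrogen. That nitrogen holds a tert-butoxycarbonyl group and an allyl group, and the neighbouring ring carbon carries the methoxy group. C1 is the inner alkene carbon of the allyl group and C7 is its terminal methylene. What happens here is a closure of a six-membered ring by an aryl radical on an allyl group. Comparing the two sides, one new bond forms, C7-C5, and no bond breaks as drawn. C7-C1 falls to a single bond, and in the product C1 carries the open valence inside the new ring. Two questions about the geometry come up. How long is C7-C5 in the transition state, and how far has C7-C1 changed there? The optimised structure shows C7-C5 of length 2.35 Å at the saddle and C7-C1 at 1.34 Å at the saddle point. For comparison, the alkene in the reactant has C7-C1 measuring 1.32 Å at the path's reactant end. The closed ring carries C7-C5 at 1.51 Å in the path's last minimum and C7-C1 at 1.49 Å at the path's product end. Now for the energies: gas-phase electronic energy is meant, counted from the path's first minimum. The source of energies and coordinates is a neural network potential, OrbMol v2. How high is the climb to this transition state? The computation yields a 3.5 kcal/mol barrier. And where does the step finish? The two sides differ by a -40.7 kcal/mol reaction energy, from the first minimum to the last. The path began from one initial conformer. The potential imitates ωB97M-V/def2-TZVPD.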